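The ring of five reacting atoms at the saddle point of `C[CH:1]=[N+:2]=[N-:7].CC(=O)C1=CC(=O)[CH:3]=[CH:6]C1=O>>CC(=O)C1=CC(=O)[C@@H:3]2[C@@H:1](C)[N:2]=[N:7][C@@H:6]2C1=O` runs C1, N2, N7, C6, C3 and back to C1. Three of these atoms come from diazoethane and two from the quinone.

What does diazoethane bring? It brings a chain of three atoms. C1 carries the methyl group and one hydrogen and is drawn with a double bond to N2. N2 bears the formal positive charge and is drawn with a double bond to N7, which bears the formal negative charge.

What does the quinone bring? Its six-membered carbon ring holds two ring carbonyl groups and two carbon-carbon double bonds. One of these double bonds has the acetyl group on one of its carbons and stays as drawn in the product. The other is C3-C6, with one hydrogen on each carbon and a ring carbonyl carbon beside each.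

Which atom joins which? C1 bonds to C3, and N7 bonds to C6. So N7 ends up on the ring carbon whose carbonyl neighbour is bonded to the acetyl-bearing carbon. C1-C3 forms and N7-C6 forms in the same step.

What do the remaining bonds look like in the product? C1-N2 drops to a single bond. C3-C6 drops to a single bond. N2 and N7 are drawn with a double bond between them, and neither nitrogen bears a formal charge there. C1, C3 and C6 each have four single bonds, one of them to hydrogen, and the product is drawn with a fixed configuration at each. The new ring shares the bond between C3 and C6 with the carbon ring of the quinone.

What does the saddle point cost?

No structure was relaxed in a solvent: each number there rests on single points at the gas-phase geometries and is set against the gas phase; energies are electronic, at B3LYP-D3(BJ)/def2-SVP, the barrier counted from the complex of the two partners; 0.5 kcal/mol or less counts as about the same. The calculation gives this step a barrier of 13.6 kcal/mol in the gas phase. Acetonitrile lowers the barrier by 3.0 kcal/mol in the conductor-like model and lowers it by 3.0 kcal/mol in SMD. Toluene lowers the barrier by 1.6 kcal/mol in the conductor-like model and lowers it by 1.3 kcal/mol in SMD. In the conductor-like model the barrier comes out 1.4 kcal/mol lower in acetonitrile than in toluene.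

Charges are IAO charges. The labelled atoms are C1 of diazoethane, its nitrogens N2 and N7, and the ring carbons C3 and C6 of the quinone; at them C1-C3 and N7-C6 form, C1-N2 and C3-C6 each drop to a single bond, and N2-N7 is drawn double on both sides. Signs aside, the labelled atoms bear 0.17 e less charge at the transition state than at the reactant end of the path. In every 100 steps computed alike whose labelled atoms bear over 0.10 e less charge, signs aside, at the transition state, acetonitrile in the conductor-like model lowers the barrier in 31, raises it in 33 and leaves it about the same in 36: this step belongs to the 31 with the lower barrier; in SMD acetonitrile lowers this step's barrier.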